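The reactant `C1CC1/[CH:8]=[CH:9]/[CH2:6][O:2][CH:4]=[CH2:1]` is an allyl vinyl ether. O2 links the vinyl carbon C4, which is doubly bonded to the terminal methylene C1, to the allylic methylene C6. C6 is bonded to C9, and C9 is doubly bonded to C8. C8 carries a cyclopropyl ring as its only carbon substituent beside the chain; C1 and C6 bear hydrogens alone. In the product `C1CC1[C@@H:8]([CH2:1][CH:4]=[O:2])[CH:9]=[CH2:6]` the cyclopropyl ring is untouched and C8 has become a stereocentre.

Comparing the two drawings gives the list of changes. C1-C8 forms and O2-C6 breaks. C4-O2 rises to a double bond, which makes the aldehyde, and C6-C9 rises to a double bond, which makes the terminal vinyl group. C1-C4 drops to a single bond, and C9-C8 drops to a single bond. At the transition state the reacting atoms form a ring of six atoms, and the located saddle point has the boat shape.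

How high does this saddle point lie? And how does the answer depend on the kind of energy quoted and on the point from which the climb is counted?

A convention comes first: what follows is electronic energy at ωB97M-V/def2-TZVP on geometries from B3LYP-D3(BJ)/def2-SVP in the gas phase wherever nothing else is named, with each barrier counted from the reactant at its lowest located minimum. On that footing the calculation finds a 37.5 kcal/mol barrier in electronic energy above the reactant at its lowest located minimum at ωB97M-V/def2-TZVP//B3LYP-D3(BJ)/def2-SVP in the gas phase.

The kind of energy is varied next. With vibrational zero-point terms included, the result is a 35.7 kcal/mol barrier in electronic energy with zero-point energy above the reactant at its lowest located minimum at ωB97M-V/def2-TZVP//B3LYP-D3(BJ)/def2-SVP in the gas phase. As for the thermal stage, going from electronic energy to enthalpy at B3LYP-D3(BJ)/def2-SVP in the gas phase lowers the barrier, counted from the reactant at its lowest located minimum, by 2.1 kcal/mol. The harmonic treatment yields a 36.7 kcal/mol barrier in free energy (harmonic, 1 atm) above the reactant at its lowest located minimum at ωB97M-V/def2-TZVP//B3LYP-D3(BJ)/def2-SVP in the gas phase. The standard state of a free energy is the reference concentration or pressure assigned to every species, conventionally one molar for dissolved species and one atmosphere for a gas. For the molar reference, the computed value is a 36.7 kcal/mol barrier in free energy (harmonic, 1 M) above the reactant at its lowest located minimum at ωB97M-V/def2-TZVP//B3LYP-D3(BJ)/def2-SVP in the gas phase.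

The starting point of the count is a separate matter. The reactant is one molecule, yet the path from the saddle point ends in a minimum of its own, and counting from there gives a 36.8 kcal/mol barrier in electronic energy above the minimum at the reactant end of the path at ωB97M-V/def2-TZVP//B3LYP-D3(BJ)/def2-SVP in the gas phase.

There remains the handling of the low-frequency modes, for which the optimised structures give a 36.3 kcal/mol barrier in free energy (low modes after Grimme, 1 atm) above the reactant at its lowest located minimum at ωB97M-V/def2-TZVP//B3LYP-D3(BJ)/def2-SVP in the gas phase.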